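`CC(C)[C:9]1=[CH:4][C@H:6]2[N:8]=[N:10][C@:7]1(C)[N:11]=[N:2]2`

I start with the groups. C7 carries a methyl group, and C6 carries a hydrogen. C9, next to C7, bears an isopropyl group. C4, next to C6, bears a hydrogen. C6 and C7 are the bridgeheads, and three bridges of two atoms join them: C4 and C9, N8 and N10, N2 and N11. Now I write the reaction down: `CC(C)[C:9]1=[CH:4][C@H:6]2[N:8]=[N:10][C@:7]1(C)[N:11]=[N:2]2>>CC(C)[c:9]1[c:7](C)[n:10][n:8][cH:6][cH:4]1.[N:2]#[N:11]`.

As drawn, from left to right, this step is a retro-Diels-Alder loss of dinitrogen from the bicyclic adduct of an azine and an alkyne.

I read the change off the two sides. Two bonds break: C7-N11 and N2-C6. N2 and N11 leave as dinitrogen, and N11-N2 rises to a triple bond. The atoms C4, C6, N8, N10, C7 and C9 stay behind as a six-membered ring. The methyl group stays on C7. The isopropyl group stays on C9. That settles the structures.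

Now the energies. The saddle point and the minima on both sides were optimised at B3LYP-D3(BJ)/def2-SVP in gas phase. Every other level here is a single point on those geometries. So I have two questions. How high is the barrier at the level of the geometry? What does each other level give for this same saddle point? What follows is electronic energy at B3LYP-D3(BJ)/def2-SVP in the gas phase, with each barrier counted from the reactant at its lowest located minimum, wherever nothing else is named. For this step, the calculation finds a 1.0 kcal/mol barrier in electronic energy above the reactant at its lowest located minimum at B3LYP-D3(BJ)/def2-SVP in the gas phase.

I take the other levels one at a time. I begin with the level that differs in the dispersion term, and it carries a 1.0 kcal/mol barrier in electronic energy above the reactant at its lowest located minimum at B3LYP/def2-SVP//B3LYP-D3(BJ)/def2-SVP in the gas phase. Next I take the level that differs in the basis set, which gives a 1.0 kcal/mol barrier in electronic energy above the reactant at its lowest located minimum at B3LYP-D3(BJ)/6-31G(d)//B3LYP-D3(BJ)/def2-SVP in the gas phase. Then I turn to the level with another functional and another basis set, and I note a 1.5 kcal/mol barrier in electronic energy above the reactant at its lowest located minimum at M06-2X/def2-TZVP//B3LYP-D3(BJ)/def2-SVP in the gas phase.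

What about the two ends of the step? I keep the same order and begin at the level of the geometry, where the step has a reaction energy that comes to -59.0 kcal/mol in electronic energy between the separate, relaxed molecules of the two sides at B3LYP-D3(BJ)/def2-SVP in the gas phase. The level that differs in the dispersion term carries a reaction energy that comes to -64.2 kcal/mol in electronic energy between the separate, relaxed molecules of the two sides at B3LYP/def2-SVP//B3LYP-D3(BJ)/def2-SVP in the gas phase. The level that differs in the basis set gives a reaction energy that comes to -57.2 kcal/mol in electronic energy between the separate, relaxed molecules of the two sides at B3LYP-D3(BJ)/6-31G(d)//B3LYP-D3(BJ)/def2-SVP in the gas phase. For the level with another functional and another basis set, I note a reaction energy that comes to -62.9 kcal/mol in electronic energy between the separate, relaxed molecules of the two sides at M06-2X/def2-TZVP//B3LYP-D3(BJ)/def2-SVP in the gas phase.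

Back to the barrier. How large is each shift? I begin with the dispersion term: at B3LYP-D3(BJ)/def2-SVP, in electronic energy, the D3(BJ) dispersion term moves the barrier, counted from the reactant at its lowest located minimum, by 0.0 kcal/mol: the two values count as about the same. Now the basis set: going from B3LYP-D3(BJ)/def2-SVP to B3LYP-D3(BJ)/6-31G(d)//B3LYP-D3(BJ)/def2-SVP, in electronic energy in the gas phase, moves the barrier, counted from the reactant at its lowest located minimum, by 0.0 kcal/mol: the two values count as about the same. That leaves one level: going from B3LYP-D3(BJ)/def2-SVP to M06-2X/def2-TZVP//B3LYP-D3(BJ)/def2-SVP, in electronic energy in the gas phase, moves the barrier, counted from the reactant at its lowest located minimum, by 0.5 kcal/mol: the two values count as about the same.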